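What could the forecaster see? The drawn structures, the list of bonds that change, and the question. What not? Any number from the calculation. I start from the same place.

I write the reaction down: `C=C[C:1]#[N+:3][O-:7].O=[N+]([O-])/[CH:4]=[CH:2]/C1CC1>>C=C[C:1]1=[N:3][O:7][C@H:4]([N+](=O)[O-])[C@H:2]1C1CC1`. To name the two molecules, partner A is `C=C[C:1]#[N+:3][O-:7]`, which bears C1, N3 and O7, and partner B is `O=[N+]([O-])/[CH:4]=[CH:2]/C1CC1`, which bears C2 and C4. C1 carries a vinyl group. C2 carries a cyclopropyl ring. C4 carries the nitro group. Two bonds form, C1-C2 and O7-C4. The drawn triple bond C1-N3 drops to a double bond, and the drawn double bond C2-C4 drops to a single bond. C1, N3, O7, C4 and C2 end up joined in one ring, so the product `C=CC1=NO[C@H]([N+](=O)[O-])[C@H]1C1CC1` is cyclic.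

Now the forecaster's line of thought. The forecaster reasoned that the nitro group pulls electron density out of the alkene, so that C2 should be the end that takes the attack from C1. It expected O7 to close onto C4 later. The carbon-carbon contact should therefore be the tighter of the two at the saddle point, and the oxygen-carbon contact was expected to stay clearly longer. On the height of the climb, the forecaster thought that the nitro group would ease the reaction by bringing down the acceptor orbital of the alkene. The cyclopropyl and vinyl groups were expected to push the other way by a small amount. The forecaster argued that the saddle point should come early, since it pictured scant change at the oxygen end and expected heat to be released.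

I commit to that and move on to the geometry. I take the carbon-carbon contact as my starting question. The optimised saddle point has a C1-C2 distance of 2.10 Å at the transition state. On that contact, the forecast of 2.20 Å for C1-C2 came out 0.10 Å too long, which counts as a hit. Then the oxygen end, where the same structure shows an O7-C4 distance of 2.30 Å. The forecast of 2.60 Å for O7-C4 came out 0.30 Å too long.

How high is the climb? I need a convention before I quote any energy: what follows is electronic energy at ωB97X-D/def2-TZVP on geometries from B3LYP-D3(BJ)/def2-SVP in the gas phase wherever nothing else is named, with each barrier counted from the separated molecules. I look at the cheap level on its own geometry, where I find a barrier of 11.2 kcal/mol in electronic energy above the separated molecules at B3LYP-D3(BJ)/def2-SVP in the gas phase. I want to know what that is made of. In the calculation, the 20.4 kcal/mol of electronic energy to distort partner A, the 8.3 kcal/mol of electronic energy to distort partner B and the electronic interaction energy of -17.5 kcal/mol between them add up to the barrier of 11.2 kcal/mol in electronic energy above the separated molecules at B3LYP-D3(BJ)/def2-SVP in the gas phase. With that split noted, I go to the level that was asked about. There the climb comes out as a barrier of 18.2 kcal/mol in electronic energy above the separated molecules at ωB97X-D/def2-TZVP//B3LYP-D3(BJ)/def2-SVP in the gas phase. As for the height, the blind forecast of 11.5 kcal/mol for the barrier in electronic energy above the separated molecules at ωB97X-D/def2-TZVP//B3LYP-D3(BJ)/def2-SVP in the gas phase came out 6.7 kcal/mol too low.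

One question is left: where along the path does the saddle point lie? I need a yardstick for that: by bond order is meant the Wiberg bond order in the IAO basis, by charge the IAO charge, at B3LYP-D3(BJ)/def2-SVP. Bond by bond, C1-C2 has made 37% of its change in bond order at the transition state, and O7-C4 has made 22% of its change in bond order. For the pair as a whole, the two forming bonds have made 29% of their change in bond order on average. Regarding the position of the saddle point, the blind forecast that the transition state would be early holds: the transition state is early.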